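`CCCC[N:1](C)C.C[CH2:7][Br:8]`

Look first at what sits around the two reacting atoms. N1 is a tertiary amine nitrogen with two methyl groups and a butyl chain on it, and it carries no charge as drawn. C7 is a methylene carbon with a methyl group on one side and Br8 on the other, so it is a primary carbon bearing bromine. As drawn, the step is `CCCC[N:1](C)C.C[CH2:7][Br:8]>>CCCC[N+:1](C)(C)[CH2:7]C.[Br-:8]`. The step drawn here, read from left to right, is a Menshutkin reaction (an amine with an alkyl halide). On the right-hand side N1 has four carbons on it and a positive charge, and Br8 stands alone as bromide. The bond N1-C7 forms and the bond C7-Br8 breaks.

The forecaster pictured N1 attacking C7 from the back side in a single transition state. It reasoned that the two methyl groups on N1 would keep the cost of attack small. It thought the methyl group on C7 would add to the barrier. The forecaster judged bromide to be a good leaving group. It reasoned that the polar medium would stabilise the transition state. The forecaster assumed that much of the charge separation would have developed by the transition state. For the reaction energy the forecaster expected a downhill step, since a strong nitrogen-carbon bond should replace a weaker carbon-bromine bond and both ions should be stabilised by the medium.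

How high is the climb, then? Barriers are counted from the separated molecules; the geometries were optimised in that medium too; unless something else is named they are given in electronic energy, in a conductor-like polarizable continuum model of acetonitrile, at ωB97M-V/def2-TZVP//B3LYP-D3(BJ)/ma-def2-SVP (with p functions on hydrogen). In the calculation the step has a barrier in electronic energy above the separated molecules at ωB97M-V/def2-TZVP//B3LYP-D3(BJ)/ma-def2-SVP (with p functions on hydrogen) in a conductor-like polarizable continuum model of acetonitrile that comes to 11.6 kcal/mol. The blind forecast of 22.0 kcal/mol for the barrier in electronic energy above the separated molecules at ωB97M-V/def2-TZVP//B3LYP-D3(BJ)/ma-def2-SVP (with p functions on hydrogen) in a conductor-like polarizable continuum model of acetonitrile was 10.4 kcal/mol too high.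

That figure is the starting point, and the other kinds of energy all belong to the same saddle point. Zero-point energy is the vibrational energy that a molecule keeps even in its lowest state. With that term included, the step has a barrier in electronic energy with zero-point energy above the separated molecules at ωB97M-V/def2-TZVP//B3LYP-D3(BJ)/ma-def2-SVP (with p functions on hydrogen) in a conductor-like polarizable continuum model of acetonitrile that comes to 12.5 kcal/mol. Enthalpy comes next, as a barrier in enthalpy above the separated molecules at ωB97M-V/def2-TZVP//B3LYP-D3(BJ)/ma-def2-SVP (with p functions on hydrogen) in a conductor-like polarizable continuum model of acetonitrile that comes to 12.7 kcal/mol. Free energy then brings a barrier in free energy (harmonic, 1 atm) above the separated molecules at ωB97M-V/def2-TZVP//B3LYP-D3(BJ)/ma-def2-SVP (with p functions on hydrogen) in a conductor-like polarizable continuum model of acetonitrile that comes to 23.6 kcal/mol. A different treatment of the low modes gives a barrier in free energy (low modes after Grimme, 1 atm) above the separated molecules at ωB97M-V/def2-TZVP//B3LYP-D3(BJ)/ma-def2-SVP (with p functions on hydrogen) in a conductor-like polarizable continuum model of acetonitrile that comes to 24.7 kcal/mol. The other standard state gives a barrier in free energy (harmonic, 1 M) above the separated molecules at ωB97M-V/def2-TZVP//B3LYP-D3(BJ)/ma-def2-SVP (with p functions on hydrogen) in a conductor-like polarizable continuum model of acetonitrile that comes to 21.7 kcal/mol. With both choices made, the step has a barrier in free energy (low modes after Grimme, 1 M) above the separated molecules at ωB97M-V/def2-TZVP//B3LYP-D3(BJ)/ma-def2-SVP (with p functions on hydrogen) in a conductor-like polarizable continuum model of acetonitrile that comes to 22.8 kcal/mol.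

Now keep the geometries and change the method. The barrier in electronic energy above the separated molecules in a conductor-like polarizable continuum model of acetonitrile, always with the saddle point and the minima on both sides as optimised at B3LYP-D3(BJ)/ma-def2-SVP (with p functions on hydrogen), comes to 5.7 kcal/mol at B3LYP-D3(BJ)/ma-def2-SVP (with p functions on hydrogen), 11.2 kcal/mol at M06-2X/def2-TZVP, 10.0 kcal/mol at PBE0-D3(BJ)/def2-TZVP and 11.6 kcal/mol at ωB97M-V/def2-TZVP.

The medium is the last thing to vary. First, going from the gas phase to a conductor-like polarizable continuum model of dichloromethane at B3LYP-D3(BJ)/ma-def2-SVP (with p functions on hydrogen), both on the geometries optimised in a conductor-like polarizable continuum model of acetonitrile, in electronic energy, lowers the barrier, counted from the separated molecules, by 6.5 kcal/mol. Then, going from the gas phase to a conductor-like polarizable continuum model of acetonitrile at B3LYP-D3(BJ)/ma-def2-SVP (with p functions on hydrogen), both on the geometries optimised in a conductor-like polarizable continuum model of acetonitrile, in electronic energy, lowers the barrier, counted from the separated molecules, by 7.4 kcal/mol. Finally, going from the gas phase to a conductor-like polarizable continuum model of water at B3LYP-D3(BJ)/ma-def2-SVP (with p functions on hydrogen), both on the geometries optimised in a conductor-like polarizable continuum model of acetonitrile, in electronic energy, lowers the barrier, counted from the separated molecules, by 7.6 kcal/mol.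

Where does the step lead? The path ends with a -29.9 kcal/mol reaction energy in electronic energy between the minima at the two ends of the path at ωB97M-V/def2-TZVP//B3LYP-D3(BJ)/ma-def2-SVP (with p functions on hydrogen) in a conductor-like polarizable continuum model of acetonitrile. The same two ends show a -30.9 kcal/mol reaction energy in electronic energy between the minima at the two ends of the path at B3LYP-D3(BJ)/ma-def2-SVP (with p functions on hydrogen) in a conductor-like polarizable continuum model of acetonitrile. The two sides, taken apart, show a -26.2 kcal/mol reaction energy in electronic energy between the separate, relaxed molecules of the two sides at ωB97M-V/def2-TZVP//B3LYP-D3(BJ)/ma-def2-SVP (with p functions on hydrogen) in a conductor-like polarizable continuum model of acetonitrile. The blind forecast of -10.0 kcal/mol for the reaction energy in electronic energy between the separate, relaxed molecules of the two sides at ωB97M-V/def2-TZVP//B3LYP-D3(BJ)/ma-def2-SVP (with p functions on hydrogen) in a conductor-like polarizable continuum model of acetonitrile was 16.2 kcal/mol too high.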